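Bonds to be made, bonds to be broken: read them by their atom labels in `C=[C-:1][N+:8]([C:2]#N)=[CH2:4]>>C=[C:1]([C:2]#N)[N:8]=[CH2:4]`. A carbon-carbon bond forms and a carbon-nitrogen bond breaks: this pattern the step shares with the other members of its class, steps that start from one molecule, all from a public data set, all recomputed alike. The sorting looks at the changing bonds and at which of them share an atom, at nothing beyond in the molecule; the members hold up to 10 non-hydrogen atoms.

What do you see in the reactant? It is one small molecule of six non-hydrogen atoms, with no ring and two formal charges on neighbouring atoms. N8 stands at the centre and carries the positive charge. It has three neighbours: C1, the methylene carbon C4 through a double bond, and C2, the carbon of a cyano group. C1 carries the negative charge and holds no hydrogen. It has two neighbours, N8 and a terminal methylene carbon, to which it is double-bonded.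

Which atoms take part in the exchange? The N8-C2 bond breaks and the C1-C2 bond forms in the same step, and the cyano group passes from N8 to the adjacent atom C1. What is new in the product? The new C1-C2 bond makes C1 a neutral carbon bearing the cyano group, its methylene and N8. N8 is neutral as well and has two neighbours, C1 and C4.

The geometries come from B3LYP-D3(BJ)/def2-SVP; the barriers, electronic energies in the gas phase, count from the minimum at the reactant end of the path. 20.3 kcal/mol at B3LYP/def2-SVP, 20.7 kcal/mol at B3LYP-D3(BJ)/def2-SVP: this step's barrier moves by +0.4 kcal/mol between the two. Over 155 steps of the class, computed alike, that change has a median of +0.3 kcal/mol; its middle eight tenths run from -0.3 kcal/mol to +0.8 kcal/mol: this step lies inside that span. The class's median move is small, +0.3 kcal/mol, so it is the allowance that counts; for a next step computed alike expect the barrier at B3LYP-D3(BJ)/def2-SVP within 0.6 kcal/mol of its barrier at B3LYP/def2-SVP plus the class's median: in the class itself that held for eight of ten or more of the steps. 0.4 kcal/mol is this step's miss with nothing added, 0.1 kcal/mol its miss with the median added (20.3 kcal/mol gives 20.6 kcal/mol, against 20.7 kcal/mol at B3LYP-D3(BJ)/def2-SVP); the second is within the allowance. This step is itself among the 155 steps counted.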